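The task is to follow the step `C[C@:2]1([CH:6]=O)[CH:8]=[CH:7][CH:3]=[C:1]1c1ccc([N+](=O)[O-])cc1>>C[C:2]1=[CH:8][CH:7]=[CH:3][C@@:1]1(c1ccc([N+](=O)[O-])cc1)[CH:6]=O` along its path from the reactant end to the product end and to state how high its barrier is.

The answer starts from the structures. The reactant `C[C@:2]1([CH:6]=O)[CH:8]=[CH:7][CH:3]=[C:1]1c1ccc([N+](=O)[O-])cc1` holds a five-membered carbon ring. C2 is the one saturated ring carbon, and it carries a methyl group and the formyl group, whose carbon is C6. Next to C2 stands C1, which carries the nitrophenyl group and is double-bonded to C3. The remaining ring atoms, C7 and C8, share the second ring double bond. C7 is bonded to C3 and C8 to C2, both by single bonds. In the product `C[C:2]1=[CH:8][CH:7]=[CH:3][C@:1]1([CH:6]=O)c1ccc([N+](=O)[O-])cc1` the formyl group stands on C1 beside the nitrophenyl group, and the methyl group stays on C2, which is now a carbon of a ring double bond.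

At C6, one bond is made and one is lost: C6-C1 forms and C6-C2 breaks. The ring double bonds move as well: C1-C3 drops to a single bond, C7-C8 drops to a single bond, C2-C8 rises to a double bond and C3-C7 rises to a double bond.

As drawn, from left to right, this step is a [1,5]-sigmatropic shift of an acyl group around a cyclopentadiene ring.

Numbers come next, and two conventions go with them. The level is B3LYP-D3(BJ)/def2-SVP in the gas phase and the energies are given in electronic energy, unless something else is named; a barrier is counted from the minimum at the reactant end of the path. The bond orders are of Wiberg's kind, in the IAO basis and the charges are IAO charges.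

The atoms to watch along the path are C6 and the two ring carbons that compete for it, C1 and C2. In the calculation, at 25% of the stretch of the path in which the bonds change the electronic energy at B3LYP-D3(BJ)/def2-SVP in the gas phase is 9.1 kcal/mol above the minimum at the reactant end of the path, with C6-C1 at 2.16 Å (bond order 0.12), C6-C2 at 1.62 Å (0.80).

Where does the transition state lie? The transition state comes at 50% of the stretch of the path in which the bonds change, and judged by how far the bond changes have come, the transition state is central. The path runs in one stage.

How high does the path reach at the transition state? The step has a barrier in electronic energy above the minimum at the reactant end of the path at B3LYP-D3(BJ)/def2-SVP in the gas phase that comes to 17.4 kcal/mol. Beside it stands a barrier in electronic energy above the minimum at the reactant end of the path at ωB97M-V/def2-TZVP//B3LYP-D3(BJ)/def2-SVP in the gas phase that comes to 16.8 kcal/mol.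

Back to C6, with C1 and C2 on either side. On the computed path, at 99% of the stretch of the path in which the bonds change the electronic energy at B3LYP-D3(BJ)/def2-SVP in the gas phase is 7.8 kcal/mol above the minimum at the reactant end of the path, with C6-C1 at 1.58 Å (bond order 0.84), C6-C2 at 2.27 Å (0.08). At 99% of that stretch the path is not yet at its end: the energy there lies 2.7 kcal/mol above the minimum at the product end of the path. The step has a 5.1 kcal/mol reaction energy in electronic energy between the minima at the two ends of the path at B3LYP-D3(BJ)/def2-SVP in the gas phase.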